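`CO[CH2:5][C@@H:4](C)[CH2:9][OH:1]`

Let us draw the ring of six reacting atoms at the saddle point and walk round it: H1, O1, C9, C4, C5, H5, and back to H1. The molecule on the board is `CO[CH2:5][C@@H:4](C)[CH2:9][OH:1]`. O1 carries H1 and is bonded to the methylene carbon C9. C9 hangs on C4, the carbon that also bears a methyl group. C4 is bonded to C5, and C5 holds H5 and the methoxy oxygen.

Now we push the bonds round. O1-H1 breaks and C5-H5 breaks. The two hydrogens meet, and H5-H1 forms, which gives `[H][H]`. C4-C9 breaks, and that frees C9 with its oxygen. C9-O1 rises to a double bond, and we have `C=O`. C5-C4 rises to a double bond, and what remains is `C/C=C\OC`. Three bonds break, one forms, and one molecule becomes three.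

The saddle point and the minima on both sides of it are optimised at B3LYP-D3(BJ)/def2-SVP, and every other level is a single point on those structures. We need a convention before any energy goes on the board: energies are given in electronic energy at B3LYP-D3(BJ)/def2-SVP in the gas phase, unless something else is named, and a barrier is counted from the minimum at the reactant end of the path.

What is open? How high is the barrier for this step, and by how much does the number differ when we name another level? What does the dispersion term do to it?

We take the shifts before the barriers, and we begin with the dispersion term: at B3LYP-D3(BJ)/def2-SVP, in electronic energy, the D3(BJ) dispersion term lowers the barrier, counted from the minimum at the reactant end of the path, by 1.3 kcal/mol. Next comes the other level, where, set against B3LYP-D3(BJ)/def2-SVP, M06-2X/def2-TZVP//B3LYP-D3(BJ)/def2-SVP raises the barrier, counted from the minimum at the reactant end of the path, by 9.9 kcal/mol, both in electronic energy in the gas phase.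

Now we write the barriers themselves beside the ring: keeping the structures of the saddle point and of the minima on both sides as B3LYP-D3(BJ)/def2-SVP gave them, the barrier in electronic energy above the minimum at the reactant end of the path in the gas phase is 78.0 kcal/mol at B3LYP-D3(BJ)/def2-SVP, 79.2 kcal/mol at B3LYP/def2-SVP and 87.8 kcal/mol at M06-2X/def2-TZVP.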